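Start with what the drawing shows. The reactant `C[c:5]1o[c:9](N)[cH:8][cH:4]1` is a five-membered ring with one oxygen, and that oxygen is joined to both C5 and C9. C5 carries a methyl group. C9 carries an amino group. C4 and C8 each carry a hydrogen and make up the back of the ring. In the product `C[C:5]12O[C:9]1(N)[CH:8]=[CH:4]2` C5 and C9 are bonded to each other, so the oxygen now sits in a three-membered ring with these two carbons, and the four carbons C5, C9, C8 and C4 make a four-membered ring that shares one edge with it.

The list of changes is short. C9-C5 forms across the ring. In the drawn product the double bond stands between C8 and C4, while C5 and C9 have four single bonds each. At the transition state the reacting atoms C5 and C9 make a ring of three with the oxygen, which stays bonded to both.

What would one expect from this alone? The forecaster reasoned that the ring forces the end carbons to turn in opposite senses, and it reasoned that this motion is the unsuitable one for a thermal closure of four electrons. It also expected the delocalised ring system to be given up entirely for two small fused rings. On both counts the forecaster concluded that the climb should be very high. The forecaster thought that the amino and methyl groups would help only slightly. The forecaster judged that the product should lie high above the reactant and that its reopening should be easy. The forecaster inferred that the transition state would look like the product, with the new bond mostly made. It pictured no intermediate and no hidden second event, and it expected bond making and ring motion to go as one movement.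

Now the path itself. Two conventions come in here: barriers are counted from the minimum at the reactant end of the path; unless something else is named they are given in electronic energy, in the gas phase, at B3LYP-D3(BJ)/def2-SVP. Further, the bond orders are of Wiberg's kind, in the IAO basis and the charges are IAO charges.

The thing to watch is the distance between the two carbons next to oxygen. Near the reactant end of the stretch the calculation gives this position: 6% into the stretch of the path in which the bonds change, the electronic energy at B3LYP-D3(BJ)/def2-SVP in the gas phase stands at 88.2 kcal/mol above the minimum at the reactant end of the path; C9-C5 is 1.97 Å long (bond order 0.16).

Where does the top lie? According to the calculation, the transition state lies at 35% of the stretch of the path in which the bonds change. On the position: the blind forecast that the transition state would be late does not hold: judged by how far the bond changes have come, the transition state is early.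

The height of that top comes out as a barrier of 91.2 kcal/mol in electronic energy above the minimum at the reactant end of the path at B3LYP-D3(BJ)/def2-SVP in the gas phase. On the same geometries the calculation gives a barrier of 89.5 kcal/mol in electronic energy above the minimum at the reactant end of the path at ωB97M-V/def2-TZVP//B3LYP-D3(BJ)/def2-SVP in the gas phase. On the height: the blind forecast of 68.0 kcal/mol for the barrier in electronic energy above the minimum at the reactant end of the path at B3LYP-D3(BJ)/def2-SVP in the gas phase came out 23.2 kcal/mol too low.

Beyond the top, look again at the same pair of carbons and at the energy that remains. The calculation finds that 76% into the stretch of the path in which the bonds change, the electronic energy at B3LYP-D3(BJ)/def2-SVP in the gas phase stands at 83.1 kcal/mol above the minimum at the reactant end of the path; C9-C5 is 1.60 Å long (bond order 0.75).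

Does anything happen separately along the way? On the course of the path: the blind forecast that the path would run in one stage holds: along the path the bonds change in one stage.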